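What barrier and what transition state belong to the step `CC[C:6](C)=[N+:9]=[N-:1].CC(C)[C:4]#[C:3]C>>CC[C@:6]1(C)[N:9]=[N:1][C:3](C)=[C:4]1C(C)C`?

The forecaster could see the two reactants, the product, the bonds that change, the level and the medium; it could see no number of the calculation. As drawn, from left to right, this step is a 1,3-dipolar cycloaddition of a diazo compound to an alkyne. Partner A is `CC[C:6](C)=[N+:9]=[N-:1]`, which bears N1, C6 and N9, and partner B is `C[C:3]#[C:4]C(C)C`, which bears C3 and C4.

In partner A the central nitrogen N9 links C6 to the terminal nitrogen N1, and C6 bears a methyl group and an ethyl group. In partner B a triple bond joins C3, which bears a methyl group, to C4, which bears an isopropyl group. Two bonds form, C6-C4 and N1-C3. The product is a five-membered ring running through C6, N9, N1, C3 and C4, with a double bond between N9 and N1 and another between C3 and C4. C6-N9 drops to a single bond, and C6 keeps its methyl and ethyl groups as a stereocentre.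

From these structures the forecaster reasoned that the two alkyl groups on C6 would raise the dipole's occupied frontier orbital and make the carbon end the stronger nucleophile. It expected the new bond from C6 to C4 to run ahead of the bond from N1 to C3. The forecaster reasoned that partner B would be a poor acceptor because alkyl groups alone would leave its empty orbital unlowered. It expected the reaction to rely mostly on the intrinsic reactivity of the dipole. The forecaster pictured the fully substituted C6 joining the alkyne carbon that bears the branched isopropyl group. These features should push the barrier above that of a simple diazo addition to an unactivated alkyne. For the geometry, the forecaster expected an asynchronous saddle point with the forming C6-C4 bond shorter than the forming N1-C3 bond. The forecaster judged the transition state to be central because the alkyne should be only mildly bent and both new bonds should still be long.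

Now the calculation. Unless the sentence names something else, read every energy as electronic energy at ωB97M-V/def2-TZVP on geometries from B3LYP-D3(BJ)/def2-SVP in the gas phase and every barrier as measured from the separated molecules. Across the whole step it sets a reaction energy of -58.9 kcal/mol at ωB97M-V/def2-TZVP//B3LYP-D3(BJ)/def2-SVP in the gas phase, in electronic energy, between the separate, relaxed molecules of the two sides. The path has a single stage. For the height of the saddle point, level after level on the same structures (the saddle point and the minima on both sides, from B3LYP-D3(BJ)/def2-SVP), the barrier in electronic energy above the separated molecules in the gas phase reads 11.4 kcal/mol at B3LYP-D3(BJ)/def2-SVP, 14.0 kcal/mol at B3LYP-D3(BJ)/def2-TZVP, 14.5 kcal/mol at ωB97X-D/6-311+G(d,p), 16.7 kcal/mol at ωB97X-D/def2-TZVP and 14.4 kcal/mol at ωB97M-V/def2-TZVP. The blind forecast of 21.0 kcal/mol for the barrier in electronic energy above the separated molecules at ωB97M-V/def2-TZVP//B3LYP-D3(BJ)/def2-SVP in the gas phase was 6.6 kcal/mol too high.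

Turning to the geometry, the optimised structure has C6-C4 at 2.30 Å at the transition state. The forecast of 2.20 Å for C6-C4 was 0.10 Å too short, which counts as a hit. At the other new bond the saddle point has N1-C3 at 2.31 Å. The forecast of 2.45 Å for N1-C3 was 0.14 Å too long, which counts as a hit. For scale, the ring bonds finish as C6-C4 at 1.51 Å at the product end of the path and N1-C3 at 1.44 Å.

Next comes the electronic structure of the saddle point. By bond order is meant the Wiberg bond order in the IAO basis, by charge the IAO charge, at B3LYP-D3(BJ)/def2-SVP. On partner A the calculation places C6 with a charge of -0.07 e at the reactant end of the path and C6 with a charge of 0.03 e at the transition state. On partner B it places C4 with a charge of -0.08 e at the reactant end of the path and C4 with a charge of -0.12 e at the transition state. For the molecules as wholes, partner A has given up 0.09 e of charge at the transition state, and partner B has taken up 0.09 e of charge at the transition state.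

The bonds already present in the reactants carry C6-N9 with a bond order of 1.29 at the transition state, C4-C3 with a bond order of 2.50 and N9-N1 with a bond order of 2.26. For the two new bonds, the bond order of C6-C4 at the transition state, 0.27, and that of N1-C3, 0.24, are about the same, and the pair comes with a synchronicity of 0.90 at the transition state. Measured against the whole path, C6-C4 has made 27% of its change in bond order at the transition state, and N1-C3 has made 22% of its change in bond order. On average the two forming bonds stand at 25% of their change in bond order. The blind forecast that the transition state would be central does not hold: the saddle point is early.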